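Two bonds have to break in `FC(F)(F)[C:7]1=[C:4](c2ccccc2)[CH2:2][N:3]=[N:1][CH2:8]1>>FC(F)(F)[C:7]([C:4](c1ccccc1)=[CH2:2])=[CH2:8].[N:3]#[N:1]`: C2-N3 and C8-N1, the two carbon-nitrogen bonds of the ring, and no pair of atoms that stands apart on the left-hand side is joined on the right-hand side. The step drawn here, read from left to right, is a retro-Diels-Alder loss of dinitrogen from a 3,6-dihydropyridazine to a diene. On the left stands one molecule, a six-membered ring of four carbon atoms and two nitrogen atoms. Its drawn double bonds are C4-C7, between two ring carbons, and N1-N3, between the two ring nitrogens. C2 and C8 are methylene carbons, with two hydrogen atoms on each. C4 carries a phenyl group and C7 a trifluoromethyl group. The ring is unsymmetrical as drawn: C2 is attached to the phenyl-bearing carbon and C8 to the trifluoromethyl-bearing carbon, so the two bonds to nitrogen are different bonds. On the right stand two molecules. One is dinitrogen, `[N:3]#[N:1]`, which consists of N1 and N3 alone. N1-N3 rises to a triple bond. The other is the open-chain diene `[CH2:2]=[C:4]([C:7](=[CH2:8])C(F)(F)F)c1ccccc1`, whose four-carbon backbone runs C2, C4, C7, C8. C2-C4 rises to a double bond, and C7-C8 rises to a double bond as well. C4-C7 drops to a single bond. C2 and C8 are the two methylene ends of the diene, each of them now free of nitrogen. Geometries, harmonic frequencies and energies are all computed at B3LYP-D3(BJ)/def2-SVP in the gas phase; throughout this class one molecule becomes two; the two reaction energies told here are taken between the separate, relaxed molecules of the two sides, as the product side's energy less the reactant side's. The correction of this step is -4.0 kcal/mol: its reaction energy is -29.3 kcal/mol in electronic energy and -33.3 kcal/mol with zero-point energy. Every vibration keeps some energy even at absolute zero, its zero-point energy; two molecules made from one have fewer vibrations together than the one had. Over all 8,144 computed steps in which one molecule becomes two, whatever their class, none larger than 24 non-hydrogen atoms, the median correction is -3.8 kcal/mol, four in five from -5.0 kcal/mol to -2.4 kcal/mol; where no class is known, take 3.8 kcal/mol off the electronic reaction energy and keep a margin of 1.4 kcal/mol. Narrowed to this class (345 counted steps) the median correction is -4.0 kcal/mol and four in five fall between -4.3 kcal/mol and -3.7 kcal/mol; this step's own correction lies inside that range. The class's rule gives a further step's reaction energy with zero-point energy as its electronic reaction energy less 4.0 kcal/mol, give or take 0.3 kcal/mol, that range's farthest reach from its median; the margins told here describe the correction's spread, not the reaction energy's accuracy. The coarser rule, worked on this step, gives -33.1 kcal/mol where the calculation has -33.3 kcal/mol: 0.2 kcal/mol apart, inside the coarser rule's margin of 1.4 kcal/mol. With the class's median, -29.3 kcal/mol less 4.0 kcal/mol, the estimate for this step, -33.3 kcal/mol, meets the computed value to the tenth; on this step the class's rule is the closer of the two. With the geometries unchanged, a better level, ωB97M-V/def2-TZVP, gives this step an electronic reaction energy of -35.8 kcal/mol.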